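A: Start with the groups around the metal in this iridium complex, drawn beside a tetralone that carries a methoxy group and a methoxyphenyl group. `COc1ccccc1[C@@H]1CCc2c(OC)cccc2[C:4]1=[O:6].[IrH+:5]<-1<-2<-3<-4<-5([N:3](CC[NH2:7]5)S(c5ccc(C)cc5)(=O)=O)<-[c]5([c]4([c-]3(C)[c]1(C)[c]25C)C)C>>COc1ccccc1[C@@H]1CCc2c(OC)cccc2[C@@H:4]1[OH:6].[Ir+:5]1<-2<-3<-4<-5(<-[c]6(C)[c-]2([c]5(C)[c]4([c]36C)C)C)[N:3](S(c2ccc(C)cc2)(=O)=O)CC[NH:7]1`

B: The ligands on Ir5 at the start include pentamethylcyclopentadienyl and a tosylated ethylenediamine. Besides those, Ir5 carries the hydrogen H5, and the diamine holds the metal through N3 and N7. N3 is the nitrogen with the tosyl group, and N7 still bears its own hydrogen, H7.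

A: That puts a hydrogen on the metal and a hydrogen on the nitrogen next to it. What charge does the whole complex carry?

B: The charges drawn on the metal and on its ring cancel, and the complex is neutral. A neural network potential named OrbMol v2 produced the structures and energies.

A: Now the organic partner. Its carbonyl is C4-O6, in the saturated ring of the tetralone, and the neighbouring ring carbon holds the methoxyphenyl group at a drawn stereocentre.

B: The step is the reduction of a carbonyl group by an iridium hydride and the amine bound beside it. As the drawing has it, C4-H5 and O6-H7 form while Ir5-H5 and N7-H7 break. At the end of the drawing, C4 is a defined stereocentre, and the product is an alcohol on the saturated ring.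

A: The drawing leaves a few things open. Do the partners separate at either end of the step? And how does the tetralone lie against the metal complex?

B: The two molecules lie together as one complex at the start and at the end. In the arrangement computed, the aromatic ring on C4 faces the ring ligand of Ir5.

A: Do both hydrogens travel at once, and where are they at the top of the barrier?

B: The hydride still bridges metal and carbon at the transition state, nearer to carbon, while the proton is on the move. Ir5-H5 goes from 1.58 Å in the starting form to 1.89 Å at the top of the barrier. C4-H5 is 1.25 Å at the top of the barrier and 1.10 Å in the final form.

A: And the hydrogen leaving N7?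

B: In the starting form N7-H7 is 1.02 Å, at the top of the barrier 1.18 Å. In the final form O6-H7 comes to 0.97 Å. The saddle-point length of O6-H7 is left out, as the method fixes it less well.

A: What does the carbonyl do meanwhile, and the links from Ir5 to its nitrogens?

B: O6-C4 is 1.32 Å at the top of the barrier, against 1.22 Å in the starting form and 1.41 Å in the final form. Ir5-N7 runs from 2.15 Å through 2.10 Å at the top of the barrier to 1.95 Å. In the starting form Ir5-N3 is 2.13 Å, at the top of the barrier 2.09 Å, in the final form 2.05 Å.

A: How straight is the path of the hydride?

B: At the top of the barrier the angle Ir5-H5-C4 comes to 151°.

A: How do the energies come out?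

B: OrbMol v2 imitates ωB97M-V/def2-TZVPD; a small network taught at that level on similar steps corrected the electronic energies. The electronic energies hold no zero-point energy, while a hydrogen moves in this step.

A: Which scale do we read?

B: Gas-phase electronic energy is meant, measured from the first minimum. Getting over the top takes an activation barrier of 20.9 kcal/mol. Only one starting conformer and arrangement of the partners was followed.

A: And the end of the step?

B: The end lies 8.0 kcal/mol above the start. The profile also holds a barrier of 12.9 kcal/mol for the way back.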